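What has to happen in `N#C[C:5]#[N+:6][O-:8].CO[C:7]1=[CH:9]CCC1=O>>CO[C@@:7]12C(=O)CC[C@@H:9]1[C:5](C#N)=[N:6][O:8]2`, and how high is the barrier?

Two bonds have to be made, C5-C9 and O8-C7. Nothing has to break outright: C5-N6 drops to a double bond, and C9-C7 drops to a single bond. N6-O8 is drawn as a single bond on both sides of the arrow.

Now read the two molecules. The one with the cyano group is a nitrile oxide: the cyano group stands on C5, C5 is triply bonded to N6, and N6 is bonded to O8. N6 carries a formal plus charge and O8 a formal minus charge, and the two ends of this unit are C5 and O8. The other molecule is a ring of five carbons. C7 and C9 are joined by the ring double bond, C7 carries a methoxy group and is bonded to the ketone carbon, and C9 carries one hydrogen and a methylene group. A second methylene group links that one to the ketone carbon.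

The drawn product pairs C5 with C9 and O8 with C7. C7 is then bonded to the methoxy oxygen, O8, C9 and the ketone carbon. C9 keeps its hydrogen and is now bonded to C5. C5 keeps its cyano group and is doubly bonded to N6, and N6 and O8 carry no formal charge there. The product is two rings fused along C9-C7: the old carbocycle and a new ring running C5, N6, O8, C7, C9. C7 and C9 are both stereocentres as drawn. The calculation treats all this as one step, and at its saddle point the reacting atoms form a ring of five atoms.

Each number in a solvent rests on single points at the gas-phase geometries, in electronic energy at B3LYP-D3(BJ)/def2-SVP, and is set against the gas phase; the barrier is counted from the complex of the two partners; up to 0.5 kcal/mol counts as about the same. The saddle point in question is the one that joins C5 to C9 and O8 to C7. The calculation gives this step a barrier of 13.1 kcal/mol in the gas phase. For acetonitrile, the conductor-like model lowers the barrier by 1.3 kcal/mol; SMD lowers it by 0.8 kcal/mol. The methoxy group on C7 and the ketone carbonyl form no new bond in this step. For toluene, the conductor-like model lowers the barrier by 0.7 kcal/mol; SMD raises it by 0.4 kcal/mol: the second counts as about the same as in the gas phase. The cyano group on C5 keeps its triple bond on both sides of the arrow. In the conductor-like model the barrier comes out 0.6 kcal/mol lower in acetonitrile than in toluene. The two methylene groups of the ring are drawn unchanged. The charges are IAO charges. The labelled atoms are C5, N6 and O8 of the nitrile oxide and C7 and C9 of the ring double bond; at them C5-C9 and O8-C7 form, C5-N6 drops to a double bond and C9-C7 drops to a single bond. At the transition state the labelled atoms bear about as much charge, signs aside, as at the reactant end of the path. Of every 100 steps computed alike whose labelled atoms bear about as much charge, signs aside, at the transition state, acetonitrile in the conductor-like model lowers the barrier in 51, leaves it about the same in 33 and raises it in 16: this step is one of the 51 with the lower barrier; in SMD acetonitrile lowers this step's barrier.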